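`C[N:9]=[N+:6]=[N-:7].C[C:1](C)=[CH2:8]>>C[N:9]1[N:6]=[N:7][C:1](C)(C)[CH2:8]1`

`Fc1cccc([N:9]=[N+:6]=[N-:7])c1.C[C:1](C)=[CH2:8]>>C[C:1]1(C)[N:7]=[N:6][N:9](c2cccc(F)c2)[CH2:8]1`

The two reactions drawn here belong to one class: read from left to right, each is a 1,3-dipolar cycloaddition of an azide to an alkene.

Same in both: the alkene, isobutene, with C1 carrying two methyl groups and C8 a bare methylene end, the two joined by the double bond. Same too: the azide chain N9, N6, N7, drawn with a formal plus on N6 and a formal minus on the end atom N7. Two bonds form, N9-C8 and N7-C1, and nothing breaks as drawn. C8-C1 drops to a single bond, and N9-N6 drops to a single bond. N6-N7 is drawn double on both sides of the arrow. The one group that changes sits on N9: in the methyl member N9 carries a methyl group, in the 3-fluorophenyl member a benzene ring bound to N9 through one ring carbon, with the fluorine meta to that carbon. In both members the group stands directly on an atom that takes on a new bond. Products: for each member a triazoline, a five-membered ring of N9, N6, N7, C1 and C8, with the formal charges gone. In that ring N9 with its group stands next to the methylene C8, and C1 with its two methyl groups stands next to N7.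

The level and the medium stay the same throughout: B3LYP-D3(BJ)/def2-SVP, in the gas phase; both kinds of energy rest on the geometries computed at B3LYP-D3(BJ)/def2-SVP, and the harmonic frequencies are computed there too; the two barriers have the same kind of zero: the separated molecules; which barrier is the lower is said only for gaps over 1.0 kcal/mol; a zero-point-corrected energy holds the electronic energy and the zero-point energy of the harmonic vibrations.

In electronic energy the barrier is 15.7 kcal/mol for the methyl member and 14.8 kcal/mol for the 3-fluorophenyl member; the gap, 0.9 kcal/mol, is too close to call.

In the zero-point-corrected energy the calculation gives 16.9 kcal/mol for the methyl member and 15.8 kcal/mol for the 3-fluorophenyl member; between the two lies a gap of 1.1 kcal/mol, the 3-fluorophenyl member being the lower.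

Going from electronic energy to the zero-point-corrected energy, the barrier of the methyl member moves by +1.2 kcal/mol, that of the 3-fluorophenyl member by +1.0 kcal/mol; taken as the 3-fluorophenyl member's barrier less the methyl member's, the gap is -0.9 kcal/mol in electronic energy and -1.1 kcal/mol in the zero-point-corrected energy, a move of 0.2 kcal/mol.

Taking the counted pairs of the class together, 837 pairs of 758 reactions, the sizes of the moves have these medians: 1.2 kcal/mol for a barrier, 0.1 kcal/mol for a gap; for eight of ten gaps the move is 0.2 kcal/mol or less; taken over the 487 pairs whose gap is called in electronic energy: the same order in the zero-point-corrected energy in 466, the other order in none, too close to call in 21; this pair is among those counted.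

Where a further pair of the class comes in, the gap in the zero-point-corrected energy is usually found within 0.2 kcal/mol of the gap in electronic energy; against a gap's 0.1 kcal/mol, a barrier's own median move is 1.2 kcal/mol: twice as much or more; none of these numbers says how accurate the harmonic treatment is.

This pair's own move of the gap, 0.2 kcal/mol, lies within the 0.2 kcal/mol that covers eight cases of ten; too close to call in electronic energy, the pair's order is called in the zero-point-corrected energy: the 3-fluorophenyl member has the lower barrier.

How often such an estimate holds was counted on some computed cases of the class; for further cases it may hold less often.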